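`CC(=O)[N-:1]/[N+:4](C)=[N:8]/C(F)F.C[C:3]#[CH:9]`

Let us draw the ring of five atoms on the board, N1, N4, N8, C3 and C9, and write next to it the step that makes it: `CC(=O)[N-:1]/[N+:4](C)=[N:8]/C(F)F.C[C:3]#[CH:9]>>CC(=O)[N:1]1[N:4](C)[N:8](C(F)F)[C:3](C)=[CH:9]1`. The step drawn here, read from left to right, is a 1,3-dipolar cycloaddition of an azimine to an alkyne.

On the left we have two molecules. In the azimine the chain of three nitrogens runs N1, N4, N8. N1 carries the acetyl group and the formal negative charge, N4 carries a methyl group and the formal positive charge, and N8 carries the difluoromethyl group. N4 and N8 are joined by a double bond. In the alkyne, C3 carries a methyl group, C9 carries a hydrogen, and the two are joined by a triple bond.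

On the right we have a single ring. Two bonds form: N8-C3 and N1-C9. N8-N4 drops to a single bond, and C3-C9 is drawn as a double bond in the product, with the methyl group still on C3 and the hydrogen still on C9. The formal charges of the left side are gone from the drawing. All three nitrogens now stand in the ring, each with its substituent.

So much stands in the drawing. The energy along the way and the place of the transition state are open, and for those we walk the path from the reactant end to the product end. We fix our terms here. What follows is electronic energy at B3LYP-D3(BJ)/def2-SVP in the gas phase wherever nothing else is named, with each barrier counted from the complex of the two partners. By bond order is meant the Wiberg bond order in the IAO basis, by charge the IAO charge.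

Take the pairs N8 and C3, N1 and C9, which the ring has to join. 2% into the stretch of the path in which the bonds change, the electronic energy at B3LYP-D3(BJ)/def2-SVP in the gas phase stands at 8.0 kcal/mol above the complex of the two partners; N8-C3 is 2.70 Å long (bond order 0.05), N1-C9 is 2.57 Å long (0.06).

Where on this stretch does the transition state lie? The transition state lies at 43% of the stretch of the path in which the bonds change.

How high does it stand? The calculation puts the climb at a barrier of 16.1 kcal/mol in electronic energy above the complex of the two partners at B3LYP-D3(BJ)/def2-SVP in the gas phase. Beside that stands a barrier of 20.0 kcal/mol in electronic energy above the complex of the two partners at ωB97M-V/def2-TZVP//B3LYP-D3(BJ)/def2-SVP in the gas phase.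

How far have the two forming bonds come there? The two forming bonds have made 30% of their change in bond order at the transition state, on average: by that measure (under 40% early, over 60% late) it is early; where it lies on the way, in per cent of the stretch, is another measure. Along the path the bonds change in one stage.

Back to the pairs N8 and C3, N1 and C9, on the stretch beyond the transition state. 50% into the stretch of the path in which the bonds change, the electronic energy at B3LYP-D3(BJ)/def2-SVP in the gas phase stands at 15.5 kcal/mol above the complex of the two partners; N8-C3 is 2.17 Å long (bond order 0.37), N1-C9 is 2.01 Å long (0.44). The point at 50% of that stretch is not the path's end: its energy stands 73.2 kcal/mol above the minimum at the product end of the path. The step as a whole carries a reaction energy of -57.7 kcal/mol in electronic energy between the minima at the two ends of the path at B3LYP-D3(BJ)/def2-SVP in the gas phase.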